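`CC(=O)N(C)[C:1]1=[CH:8][C:5](=[O:4])[C:9](=[O:7])[O:2]1>>CC(=O)N(C)[C:1]([CH:8]=[C:5]=[O:4])=[O:2].[C-:9]#[O+:7]`

`COc1ccc([C:1]2=[CH:8][C:5](=[O:4])[C:9](=[O:7])[O:2]2)cc1>>COc1ccc([C:1]([CH:8]=[C:5]=[O:4])=[O:2])cc1.[C-:9]#[O+:7]`

Each of the two reactions drawn here, read from left to right, is a loss of carbon monoxide from a furan-2,3-dione to an alpha-oxoketene.

The reacting core is identical in the acetyl(methyl)amino member and the 4-methoxyphenyl member. Each starts from a five-membered ring of four carbons and one oxygen. Going round that ring, O2 is bonded to C1 and to C9, C9 carries the carbonyl oxygen O7 and is bonded to C5, C5 carries the carbonyl oxygen O4 and is bonded to C8, and C8 bears one hydrogen and a double bond to C1. Two bonds break, O2-C9 and C9-C5. In the open chain that remains, O2-C1 rises to a double bond, C8-C1 drops to a single bond and C5-C8 rises to a double bond; in the departing carbon monoxide, C9-O7 rises to a triple bond.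

The one group that changes stands on C1. In the acetyl(methyl)amino member it is a nitrogen bonded to C1, carrying a methyl group and an acetyl group. In the 4-methoxyphenyl member it is a benzene ring bonded to C1 through one ring carbon, with a methoxy group para to that carbon. C1 keeps its three neighbours, and its neighbour O2 is one end of the breaking bond O2-C9, which places the group next to an atom that loses a bond.

Each reaction gives two products: carbon monoxide, made of C9 and O7, and the open-chain alpha-oxoketene, which keeps the varied group on C1.

The numbers compared are electronic energies in the gas phase; a gap is called only where it is larger than 1.0 kcal/mol; a barrier means, for both members, the height above the reactant at its lowest located minimum; each structure is the one optimised at B3LYP-D3(BJ)/def2-SVP, whatever the level of its energy.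

The acetyl(methyl)amino member's barrier stands at 23.6 kcal/mol and the 4-methoxyphenyl member's at 29.2 kcal/mol at B3LYP-D3(BJ)/def2-SVP: the acetyl(methyl)amino member has the lower one, by 5.6 kcal/mol.

At B3LYP-D3(BJ)/def2-TZVP the calculation gives 20.6 kcal/mol for the acetyl(methyl)amino member and 26.2 kcal/mol for the 4-methoxyphenyl member: the two lie 5.6 kcal/mol apart, and the acetyl(methyl)amino member has the lower barrier.

Between B3LYP-D3(BJ)/def2-SVP and B3LYP-D3(BJ)/def2-TZVP the two barriers move by -3.0 kcal/mol (the acetyl(methyl)amino member) and -3.0 kcal/mol (the 4-methoxyphenyl member); the gap, the 4-methoxyphenyl member's barrier less the acetyl(methyl)amino member's, stays at +5.6 kcal/mol: no move, to the tenth.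

Across 345 counted pairs of 238 reactions in this class, the median size of a barrier's move is 3.4 kcal/mol, that of a gap's move 0.2 kcal/mol; 0.7 kcal/mol or less holds for eight of ten gaps; where the gap is called at B3LYP-D3(BJ)/def2-SVP, in 196 pairs, the order holds at B3LYP-D3(BJ)/def2-TZVP in 179, turns in none and is too close to call in 17; this pair is one of those counted.

Where a further pair of the class comes in, the gap at B3LYP-D3(BJ)/def2-TZVP is estimated as the gap at B3LYP-D3(BJ)/def2-SVP, plus or minus 0.7 kcal/mol in eight cases of ten; the barriers themselves move at least twice as far: 3.4 kcal/mol in the median against 0.2 kcal/mol; what is counted is how the change of level carries through a pair, not the error of either level.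

Here the gap moves by 0.0 kcal/mol and so lies within the 0.7 kcal/mol that eight of ten keep; and the order stands: the lower barrier is the acetyl(methyl)amino member's at B3LYP-D3(BJ)/def2-SVP and at B3LYP-D3(BJ)/def2-TZVP.

How often such an estimate holds was counted on some computed cases of the class; for further cases it may hold less often.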